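How far does the barrier of this step depend on the level of theory you pick?

Look at what sits on the reacting atoms in `[CH2:9]=[CH:1][CH:7]=[CH2:3].C[C:6](C)=[CH:8]C=O>>C[C:6]1(C)[CH2:9][CH:1]=[CH:7][CH2:3][C@H:8]1C=O`. C6 carries two methyl groups, and C8 carries one hydrogen and the formyl group. C9 and C3 are the two methylene ends of `[CH2:9]=[CH:1][CH:7]=[CH2:3]`, and C1 and C7 are its inner carbons. As drawn, from left to right, this step is a Diels-Alder reaction. The new bonds are C9-C6 and C3-C8, and they close a ring of six atoms in the product. C1-C7 rises to a double bond, while C9-C1, C7-C3 and C6-C8 each drop to a single bond.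

At the saddle point the reacting atoms form a ring of six atoms, and its shape is endo, with the formyl group as the reference group. That saddle point and the minima on both sides were optimised at B3LYP-D3(BJ)/def2-SVP, and every other level here is a single point on those geometries. What does each other level do to the barrier of this one saddle point, and in which direction? What do the barriers themselves come to?

What follows is electronic energy at B3LYP-D3(BJ)/def2-SVP in the gas phase, with each barrier counted from the separated molecules, wherever nothing else is named. Take the dispersion term to begin with: at B3LYP-D3(BJ)/def2-SVP, in electronic energy, the D3(BJ) dispersion term lowers the barrier, counted from the separated molecules, by 11.3 kcal/mol. Now a change of basis set: with B3LYP-D3(BJ)/def2-SVP as the reference, B3LYP-D3(BJ)/def2-TZVP//B3LYP-D3(BJ)/def2-SVP gives a barrier, counted from the separated molecules, that is 3.3 kcal/mol higher, in electronic energy in the gas phase. Next, a change of functional on the original basis set: with B3LYP-D3(BJ)/def2-SVP as the reference, PBE0-D3(BJ)/def2-SVP//B3LYP-D3(BJ)/def2-SVP gives a barrier, counted from the separated molecules, that is 1.6 kcal/mol lower, in electronic energy in the gas phase. The remaining level differs from the reference in functional and basis set alike: with B3LYP-D3(BJ)/def2-SVP as the reference, PBE0-D3(BJ)/def2-TZVP//B3LYP-D3(BJ)/def2-SVP moves the barrier, counted from the separated molecules, by no more than 0.6 kcal/mol, in electronic energy in the gas phase: the two values count as about the same.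

Now the barriers themselves, level by level. With the saddle point and the minima on both sides kept as optimised at B3LYP-D3(BJ)/def2-SVP, the barrier in electronic energy above the separated molecules in the gas phase comes to 15.8 kcal/mol at B3LYP-D3(BJ)/def2-SVP, 27.1 kcal/mol at B3LYP/def2-SVP, 19.1 kcal/mol at B3LYP-D3(BJ)/def2-TZVP, 14.2 kcal/mol at PBE0-D3(BJ)/def2-SVP and 16.4 kcal/mol at PBE0-D3(BJ)/def2-TZVP.

How do the two ends of the step lie relative to each other, with `C=CC=C` and `CC(C)=CC=O` on one side and `CC1(C)CC=CC[C@H]1C=O` on the other? The calculation has a -38.8 kcal/mol reaction energy in electronic energy between the separate, relaxed molecules of the two sides at B3LYP-D3(BJ)/def2-SVP in the gas phase. Beside it stands a -28.7 kcal/mol reaction energy in electronic energy between the separate, relaxed molecules of the two sides at B3LYP/def2-SVP//B3LYP-D3(BJ)/def2-SVP in the gas phase. Then comes a -31.7 kcal/mol reaction energy in electronic energy between the separate, relaxed molecules of the two sides at B3LYP-D3(BJ)/def2-TZVP//B3LYP-D3(BJ)/def2-SVP in the gas phase. The next entry is a -49.1 kcal/mol reaction energy in electronic energy between the separate, relaxed molecules of the two sides at PBE0-D3(BJ)/def2-SVP//B3LYP-D3(BJ)/def2-SVP in the gas phase. The step closes with a -43.6 kcal/mol reaction energy in electronic energy between the separate, relaxed molecules of the two sides at PBE0-D3(BJ)/def2-TZVP//B3LYP-D3(BJ)/def2-SVP in the gas phase.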